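`COC(=O)[C:4]1=[C:7](COC(C)=O)[CH2:9][N:2]=[N:3][CH2:6]1`

Which bonds change in this step, and what is each molecule on the two sides?

Start with the groups on the drawing: a methyl ester stands on C4, an acetoxymethyl group stands on C7, and these two carbons are the neighbours of the methylene carbons C6 and C9, which carry the two nitrogens. The step reads `COC(=O)[C:4]1=[C:7](COC(C)=O)[CH2:9][N:2]=[N:3][CH2:6]1>>COC(=O)[C:4]([C:7](COC(C)=O)=[CH2:9])=[CH2:6].[N:2]#[N:3]`.

The step drawn here, read from left to right, is a retro-Diels-Alder loss of dinitrogen from a 3,6-dihydropyridazine to a diene.

The reactant is a single six-membered ring of four carbons and two nitrogens, with two double bonds in it. Going round from the ester-bearing carbon, C4 is double-bonded to C7, C7 is singly bonded to C9, C9 to N2, N2 is double-bonded to N3, N3 is singly bonded to C6, and C6 closes back onto C4. The ester is joined to C4 through its carbonyl carbon. The acetoxymethyl group is joined to C7 through its methylene carbon, whose oxygen carries the acetyl group. C6 and C9 carry two hydrogens each.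

The product side holds two separate molecules. One is the open-chain diene `[CH2:9]=[C:7](COC(C)=O)[C:4](=[CH2:6])C(=O)OC`, in which C6 and C9 are the methylene ends and C4 and C7 are the two inner carbons. The other is dinitrogen, `[N:2]#[N:3]`, made of N2 and N3 alone.

Two bonds break: C9-N2 and C6-N3. No pair of atoms that stood apart in the reactant is joined in the products. On the carbon side, C4-C6 rises to a double bond and C9-C7 rises to a double bond, while C7-C4 drops to a single bond. N3-N2 rises from a double bond to a triple bond.

By reaction energy is meant the difference between the separate, relaxed molecules of the two sides; the geometries come from B3LYP-D3(BJ)/def2-SVP and stay the same at both levels; electronic energies in the gas phase are used throughout. At B3LYP-D3(BJ)/def2-SVP this step's reaction energy is -27.9 kcal/mol; at ωB97M-V/def2-TZVP it is -34.7 kcal/mol, a shift of -6.8 kcal/mol. Among the 345 steps counted for this class, shifts run from -6.5 kcal/mol to -3.4 kcal/mol in eight cases of ten, with a median of -5.0 kcal/mol; among those counted, this step lies under that span. With a further step of this class in hand, take 5.0 kcal/mol off the value at B3LYP-D3(BJ)/def2-SVP, and the result estimates its reaction energy at ωB97M-V/def2-TZVP, give or take 1.6 kcal/mol, as far as that span reaches from the median; that margin is on the change of level alone. Worked on this step, -27.9 kcal/mol less 5.0 kcal/mol makes -32.9 kcal/mol, against -34.7 kcal/mol at ωB97M-V/def2-TZVP, a gap of 1.8 kcal/mol, outside the margin.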